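`C=C/[CH:3]=[CH:7]\[CH:1]=[CH:6]/[CH2:2]c1ccc(F)cc1>>C=C[CH2:3]/[CH:7]=[CH:1]\[CH:6]=[CH:2]\c1ccc(F)cc1`

`C=C/[CH:3]=[CH:7]\[CH:1]=[CH:6]/[CH2:2]c1ncco1>>C=C[CH2:3]/[CH:7]=[CH:1]\[CH:6]=[CH:2]\c1ncco1`

One class holds both reactions shown: taken from left to right as drawn, either one is a [1,5]-sigmatropic hydrogen shift.

The single change between the two structures is the group on C2: a 4-fluorophenyl ring in the 4-fluorophenyl member, an oxazol-2-yl ring in the oxazol-2-yl member. On the left-hand side, each member is an open carbon chain with three double bonds in a row, running from the chain end to C6. C6 is joined to C2, a saturated carbon that carries H2, a second hydrogen and the group. On the right-hand side, each member is an isomer of that chain: C3 is the saturated carbon, with the former H2 on it, and C2 is a doubly bonded carbon that carries the group and one hydrogen. The H2-C3 bond is new on the right-hand side, and the H2-C2 bond is lost. C2-C6 and C1-C7 rise to double bonds, while C6-C1 and C7-C3 drop to single bonds. The group sits directly on C2 on both sides, an atom whose bonds change. On the left-hand side that atom holds H2; on the right-hand side it is one end of a new double bond. C3, the atom that holds H2 on the right-hand side, lies four bonds along the chain from C2.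

Neither the kind of energy nor the medium changes: each number is an electronic reaction energy in the gas phase; reactants and products keep the structures optimised at B3LYP-D3(BJ)/def2-SVP, at whichever level their energy is computed; right-hand side less left-hand side, taken between the reactant and the product, each at its lowest located minimum: that is either member's reaction energy; a difference of 1.0 kcal/mol or less is too close to call; above that, the lower reaction energy is the more negative or less positive one. At B3LYP/def2-SVP the reaction energy of the 4-fluorophenyl member is 0.0 kcal/mol and that of the oxazol-2-yl member -1.4 kcal/mol, so that the oxazol-2-yl member lies 1.4 kcal/mol lower. Taken at B3LYP-D3(BJ)/def2-SVP, the reaction energy is 0.8 kcal/mol in the 4-fluorophenyl member's case and -0.4 kcal/mol in the oxazol-2-yl member's: a difference of 1.2 kcal/mol, and the oxazol-2-yl member lies lower. Run the oxazol-2-yl member's reaction forwards and the 4-fluorophenyl member's backwards, on paper: the energy of that exchange is the oxazol-2-yl member's reaction energy less the 4-fluorophenyl member's. Between B3LYP/def2-SVP and B3LYP-D3(BJ)/def2-SVP the shifts in reaction energy are +0.8 kcal/mol for the 4-fluorophenyl member, +1.0 kcal/mol for the oxazol-2-yl member; with its sign, the difference is -1.4 kcal/mol before and -1.2 kcal/mol after the change, 0.2 kcal/mol apart. In this class, where 146 pairs of 105 reactions are counted, the median shift of a reaction energy is 0.6 kcal/mol in size, the median change of a difference 0.4 kcal/mol; eight in ten differences change by 0.8 kcal/mol or less; ranking is possible at B3LYP/def2-SVP for 77 pairs: at B3LYP-D3(BJ)/def2-SVP the ranking comes out the same in 68, opposite in none, too close to call in 9; this pair is part of that count. If the pair is a new one of this class, take the difference as it stands at B3LYP/def2-SVP and use that value at B3LYP-D3(BJ)/def2-SVP: eight pairs out of ten stay within 0.8 kcal/mol; of the 77 ranked pairs the ranking survives in 68; for a single reaction energy the median shift is 0.6 kcal/mol, above the difference's 0.4 kcal/mol yet under two times that; whether either level is right in itself, these counts do not say. Held against that rule, this pair's difference changes by 0.2 kcal/mol, within the rule's 0.8 kcal/mol; the ranking is the same both times: the oxazol-2-yl member lies lower at B3LYP/def2-SVP and at B3LYP-D3(BJ)/def2-SVP.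

How often such an estimate holds was counted on some computed cases of the class; for further cases it may hold less often.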